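`Fc1cccc([N:3]=[N+:2]=[N-:8])c1.O=C1OC(=O)[CH:9]=[CH:4]1`

The question: how high is the barrier of this step at each level of theory applied to its structures, and how far does each value stand from the value at the level of the geometry?

The azide nitrogen N3 carries a meta-fluorophenyl ring, N8 is the terminal nitrogen of the azide, and N2 stands between them. The alkene carbons C4 and C9 each carry one hydrogen and each are bonded to a carbonyl group of a cyclic anhydride. The anhydride is a ring of five atoms as drawn. The reaction reads `Fc1cccc([N:3]=[N+:2]=[N-:8])c1.O=C1OC(=O)[CH:9]=[CH:4]1>>O=C1OC(=O)[C@@H:9]2[N:8]=[N:2][N:3](c3cccc(F)c3)[C@H:4]12`. The step drawn here, read from left to right, is a 1,3-dipolar cycloaddition of an azide to an alkene.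

From the two drawn sides, N3-C4 forms and N8-C9 forms, so two new bonds join the molecules. C4-C9 drops to a single bond, and N3-N2 drops to a single bond. At the saddle point the reacting atoms N3, N2, N8, C9 and C4 form a ring of five atoms. That saddle point and the minima on both sides were optimised at B3LYP-D3(BJ)/def2-SVP in the gas phase, and every other level here is a single point on those geometries. How high is the barrier at each single point? What does the reaction energy come to at each? How far does each barrier stand from that of the geometry's own level?

Energies are given in electronic energy at B3LYP-D3(BJ)/def2-SVP in the gas phase and a barrier is counted from the separated molecules, unless something else is named. The reference for this step is a 10.8 kcal/mol barrier above the separated molecules, in electronic energy at B3LYP-D3(BJ)/def2-SVP in the gas phase. The first of the four single points yields a 17.8 kcal/mol barrier above the separated molecules, in electronic energy at B3LYP/6-31G(d)//B3LYP-D3(BJ)/def2-SVP in the gas phase. The second yields a 15.3 kcal/mol barrier above the separated molecules, in electronic energy at B3LYP-D3(BJ)/def2-TZVP//B3LYP-D3(BJ)/def2-SVP in the gas phase. The third brings a 14.6 kcal/mol barrier above the separated molecules, in electronic energy at ωB97X-D/def2-SVP//B3LYP-D3(BJ)/def2-SVP in the gas phase. The fourth brings a 19.4 kcal/mol barrier above the separated molecules, in electronic energy at ωB97X-D/def2-TZVP//B3LYP-D3(BJ)/def2-SVP in the gas phase.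

Now the reaction energies, in the same order. The reference here is a reaction energy that comes to -22.2 kcal/mol between the separate, relaxed molecules of the two sides, in electronic energy at B3LYP-D3(BJ)/def2-SVP in the gas phase. The first single point yields a reaction energy that comes to -15.9 kcal/mol between the separate, relaxed molecules of the two sides, in electronic energy at B3LYP/6-31G(d)//B3LYP-D3(BJ)/def2-SVP in the gas phase. The second yields a reaction energy that comes to -15.0 kcal/mol between the separate, relaxed molecules of the two sides, in electronic energy at B3LYP-D3(BJ)/def2-TZVP//B3LYP-D3(BJ)/def2-SVP in the gas phase. The third brings a reaction energy that comes to -28.8 kcal/mol between the separate, relaxed molecules of the two sides, in electronic energy at ωB97X-D/def2-SVP//B3LYP-D3(BJ)/def2-SVP in the gas phase. The fourth brings a reaction energy that comes to -21.6 kcal/mol between the separate, relaxed molecules of the two sides, in electronic energy at ωB97X-D/def2-TZVP//B3LYP-D3(BJ)/def2-SVP in the gas phase.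

That leaves the shifts of the barrier, again in the same order. For the first single point, in electronic energy in the gas phase, the change from B3LYP-D3(BJ)/def2-SVP to B3LYP/6-31G(d)//B3LYP-D3(BJ)/def2-SVP raises the barrier, counted from the separated molecules, by 7.0 kcal/mol. For the second, in electronic energy in the gas phase, the change from B3LYP-D3(BJ)/def2-SVP to B3LYP-D3(BJ)/def2-TZVP//B3LYP-D3(BJ)/def2-SVP raises the barrier, counted from the separated molecules, by 4.5 kcal/mol. For the third, in electronic energy in the gas phase, the change from B3LYP-D3(BJ)/def2-SVP to ωB97X-D/def2-SVP//B3LYP-D3(BJ)/def2-SVP raises the barrier, counted from the separated molecules, by 3.8 kcal/mol. For the fourth, in electronic energy in the gas phase, the change from B3LYP-D3(BJ)/def2-SVP to ωB97X-D/def2-TZVP//B3LYP-D3(BJ)/def2-SVP raises the barrier, counted from the separated molecules, by 8.6 kcal/mol.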